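Start with what the drawing shows: `C[C:7]1(C)[CH:5]=[CH:3][CH:6]=[C:8](c2cc(F)cc(F)c2)[S:4]1>>C[C:7](C)=[CH:5]/[CH:3]=[CH:6]\[C:8](c1cc(F)cc(F)c1)=[S:4]`. On the left, S4 is a ring atom with two carbon neighbours. C7 is saturated and carries two methyl groups, and C8 carries a phenyl ring with two fluorine atoms. The ring counts six atoms: S4, C7, C5, C3, C6 and C8. As drawn, from left to right, this step is a six-electron ring opening of a 2H-thiopyran, in which the bond from sulfur to the saturated ring carbon breaks, to an open-chain thiocarbonyl compound with a cis middle double bond. What has to change for that to happen? S4-C7 breaks. S4-C8, C7-C5 and C3-C6 each rise to a double bond. C5-C3 and C6-C8 each drop to a single bond.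

A sceptic wants two things known here. How high does the saddle point stand above the ring, and what energy separates the two sides? A third question comes straight behind them: how far does each answer depend on the level that produced it? The saddle point and the minima on both sides were optimised at B3LYP-D3(BJ)/def2-SVP, and every other level named here is a single point on those geometries. Barriers are counted from the reactant at its lowest located minimum; unless something else is named they are given in electronic energy, in the gas phase, at B3LYP-D3(BJ)/def2-SVP. To open the ring, the step has to cross a barrier in electronic energy above the reactant at its lowest located minimum at B3LYP-D3(BJ)/def2-SVP in the gas phase that comes to 25.3 kcal/mol. The open-chain side comes with a 14.0 kcal/mol reaction energy in electronic energy between the separate, relaxed molecules of the two sides at B3LYP-D3(BJ)/def2-SVP in the gas phase.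

What remains of these numbers once the dispersion term is taken away? On those geometries, the ring opening has to cross a barrier in electronic energy above the reactant at its lowest located minimum at B3LYP/def2-SVP//B3LYP-D3(BJ)/def2-SVP in the gas phase that comes to 24.8 kcal/mol. For the two sides, the calculation has a 10.0 kcal/mol reaction energy in electronic energy between the separate, relaxed molecules of the two sides at B3LYP/def2-SVP//B3LYP-D3(BJ)/def2-SVP in the gas phase. At B3LYP-D3(BJ)/def2-SVP, in electronic energy, the D3(BJ) dispersion term moves the barrier, counted from the reactant at its lowest located minimum, by 0.5 kcal/mol, which counts as about the same.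

And the basis set? With the dispersion term back in place and another basis set in use, the step shows a barrier in electronic energy above the reactant at its lowest located minimum at B3LYP-D3(BJ)/6-31G(d)//B3LYP-D3(BJ)/def2-SVP in the gas phase that comes to 24.8 kcal/mol. Its two sides come with a 12.8 kcal/mol reaction energy in electronic energy between the separate, relaxed molecules of the two sides at B3LYP-D3(BJ)/6-31G(d)//B3LYP-D3(BJ)/def2-SVP in the gas phase. Going from B3LYP-D3(BJ)/def2-SVP to B3LYP-D3(BJ)/6-31G(d)//B3LYP-D3(BJ)/def2-SVP, in electronic energy in the gas phase, moves the barrier, counted from the reactant at its lowest located minimum, by 0.5 kcal/mol, which counts as about the same.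

One further functional remains to be asked about, in that second basis set. On the same geometries it brings a barrier in electronic energy above the reactant at its lowest located minimum at M06-2X/6-31G(d)//B3LYP-D3(BJ)/def2-SVP in the gas phase that comes to 31.1 kcal/mol. The two sides stand at an 18.4 kcal/mol reaction energy in electronic energy between the separate, relaxed molecules of the two sides at M06-2X/6-31G(d)//B3LYP-D3(BJ)/def2-SVP in the gas phase. Going from B3LYP-D3(BJ)/def2-SVP to M06-2X/6-31G(d)//B3LYP-D3(BJ)/def2-SVP, in electronic energy in the gas phase, raises the barrier, counted from the reactant at its lowest located minimum, by 5.8 kcal/mol.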